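`C[O:8][C@@H:6](N)[CH2:7][OH:9]`

Which of C6-O9, C7-O8, C6-O8 and C7-O9 have to be made, and which broken, in `C[O:8][C@@H:6](N)[CH2:7][OH:9]>>C[O:8][CH2:7][C@@H:6](N)[OH:9]`? Two carbon-oxygen bonds form and two carbon-oxygen bonds break: this step and the other members of its class, steps that start from one molecule, taken from two public data sets and computed anew, share this pattern of bonds. For the class it counts which bonds change and which of them share an atom, nothing else in the molecule; no member has more than 9 non-hydrogen atoms.

Read the left side with me. What do you have? You have a chain of two carbons, C6 and C7. C6 carries an amino group, one hydrogen and a methoxy group, whose oxygen is O8; the other neighbour of O8 is the methyl carbon. C7 is a methylene carbon carrying a hydroxyl group, whose oxygen is O9. Which bonds are lost? C6-O8 breaks, and C7-O9 breaks. Which are new? C6-O9 forms, and C7-O8 forms, so each oxygen ends up on the neighbouring carbon of the chain. Now look at the right side: C6 bears the hydroxyl group next to its amino group and its hydrogen, and C7 bears the methoxy group. What do the reacting atoms make at the saddle point? There C6, C7, O8 and O9 form a ring of four atoms.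

Gas phase, electronic energies, barriers from the minimum at the reactant end of the path; the geometries come from B3LYP-D3(BJ)/def2-SVP. At B3LYP-D3(BJ)/def2-SVP this step's barrier is 79.5 kcal/mol, at ωB97M-V/def2-TZVP 81.0 kcal/mol: a move by +1.5 kcal/mol. For that change the class's median is +3.4 kcal/mol over 127 steps computed alike; eight of ten lie between +0.9 kcal/mol and +5.3 kcal/mol; this step lies inside that span. The barrier at ωB97M-V/def2-TZVP of a next step computed alike is estimated by its barrier at B3LYP-D3(BJ)/def2-SVP with the class's median added, give or take 2.5 kcal/mol: the sum lay that near in eight of ten or more of the steps counted. Taken as it is, this step's barrier at B3LYP-D3(BJ)/def2-SVP misses the one at ωB97M-V/def2-TZVP by 1.5 kcal/mol; with the median added the sum reads 82.9 kcal/mol and misses by 1.9 kcal/mol: within the allowance; for this one step adding the median widens the miss. This step belongs to the 127 steps counted.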